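You have this reaction in front of you: `FC(F)(F)[C:1](=[O:2])[N-:6][N+:4]#[C:7]c1ccccc1>>FC(F)(F)[c:1]1[o:2][c:7](-c2ccccc2)[n:4][n:6]1`. What sits on the reacting atoms? C1 carries the trifluoromethyl group and the carbonyl oxygen O2, and C7 carries the phenyl group. Between those two carbons you find N6, with the formal negative charge, and N4, with the formal positive charge. Which bond is new on the right? C7-O2 forms, and the drawn product holds a five-membered ring of C1, O2, C7, N4 and N6. What else do you read off the drawing? C1-O2 drops to a single bond, N4-C7 drops from a triple to a double bond, and N6-C1 rises to a double bond. As drawn, from left to right, this step is a ring closure of an N-acyl nitrile imine to a 1,3,4-oxadiazole.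

Where does the geometry come from? The saddle point and the minima on both sides were optimised at B3LYP-D3(BJ)/def2-SVP, and every other level here is a single point on those geometries. Two questions are open for you now. How high is the barrier to this ring closure? And how far does that number differ from level to level?

Before any energy, fix the convention: unless something else is named, an energy here is an electronic energy at B3LYP-D3(BJ)/def2-SVP in the gas phase, and a barrier is counted from the reactant at its lowest located minimum.

Take the shifts ahead of the barriers, one level at a time. Start here: in electronic energy in the gas phase, the change from B3LYP-D3(BJ)/def2-SVP to B3LYP/6-31G(d)//B3LYP-D3(BJ)/def2-SVP lowers the barrier, counted from the reactant at its lowest located minimum, by 1.2 kcal/mol. Keep the basis set of that level and change the functional: in electronic energy in the gas phase, the change from B3LYP-D3(BJ)/def2-SVP to M06-2X/6-31G(d)//B3LYP-D3(BJ)/def2-SVP moves the barrier, counted from the reactant at its lowest located minimum, by 0.0 kcal/mol, which counts as about the same. Now go to another functional and another basis set: in electronic energy in the gas phase, the change from B3LYP-D3(BJ)/def2-SVP to ωB97M-V/def2-TZVP//B3LYP-D3(BJ)/def2-SVP lowers the barrier, counted from the reactant at its lowest located minimum, by 1.7 kcal/mol. Two levels remain, and they share one functional. With the first of the pair, in electronic energy in the gas phase, the change from B3LYP-D3(BJ)/def2-SVP to ωB97X-D/def2-SVP//B3LYP-D3(BJ)/def2-SVP moves the barrier, counted from the reactant at its lowest located minimum, by 0.5 kcal/mol, which counts as about the same. With the second, in electronic energy in the gas phase, the change from B3LYP-D3(BJ)/def2-SVP to ωB97X-D/def2-TZVP//B3LYP-D3(BJ)/def2-SVP moves the barrier, counted from the reactant at its lowest located minimum, by 0.4 kcal/mol, which counts as about the same.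

And the barrier itself, how high is it? Here are the values in that same order of levels, headed by the geometry's own: on the geometries optimised at B3LYP-D3(BJ)/def2-SVP, the saddle point's and those of the minima on both sides, the barrier in electronic energy above the reactant at its lowest located minimum in the gas phase comes to 7.6 kcal/mol at B3LYP-D3(BJ)/def2-SVP, 6.4 kcal/mol at B3LYP/6-31G(d), 7.5 kcal/mol at M06-2X/6-31G(d), 5.9 kcal/mol at ωB97M-V/def2-TZVP, 8.1 kcal/mol at ωB97X-D/def2-SVP and 8.0 kcal/mol at ωB97X-D/def2-TZVP.

Now the reaction energies, taken through the levels in the same order. The step comes with a -28.5 kcal/mol reaction energy in electronic energy between the separate, relaxed molecules of the two sides at B3LYP-D3(BJ)/def2-SVP in the gas phase. Next stands a -31.1 kcal/mol reaction energy in electronic energy between the separate, relaxed molecules of the two sides at B3LYP/6-31G(d)//B3LYP-D3(BJ)/def2-SVP in the gas phase, and then a -37.7 kcal/mol reaction energy in electronic energy between the separate, relaxed molecules of the two sides at M06-2X/6-31G(d)//B3LYP-D3(BJ)/def2-SVP in the gas phase. After those come a -37.0 kcal/mol reaction energy in electronic energy between the separate, relaxed molecules of the two sides at ωB97M-V/def2-TZVP//B3LYP-D3(BJ)/def2-SVP in the gas phase and a -34.2 kcal/mol reaction energy in electronic energy between the separate, relaxed molecules of the two sides at ωB97X-D/def2-SVP//B3LYP-D3(BJ)/def2-SVP in the gas phase. Finally you have a -33.5 kcal/mol reaction energy in electronic energy between the separate, relaxed molecules of the two sides at ωB97X-D/def2-TZVP//B3LYP-D3(BJ)/def2-SVP in the gas phase.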